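`O=C1CC[N+:5](=[CH2:4])[N-:9]1.C[CH:7]=[CH2:2]>>C[C@@H:7]1[N:9]2C(=O)CC[N:5]2[CH2:4][CH2:2]1`

`O=C1CC[N+:5](=[CH2:4])[N-:9]1.N#CC[CH:7]=[CH2:2]>>N#CC[C@@H:7]1[N:9]2C(=O)CC[N:5]2[CH2:4][CH2:2]1`

Each of the two reactions drawn here, read from left to right, is a 1,3-dipolar cycloaddition of an azomethine imine to an alkene.

Same in both reactions: the azomethine imine, `O=C1CC[N+:5](=[CH2:4])[N-:9]1`. Its ring is five-membered, made of two adjacent nitrogens, a carbonyl carbon and two methylene carbons, and a methylene group hangs off the ring on the positively charged nitrogen. In labels, C4 is that outer methylene carbon, double-bonded to N5, which carries the plus charge; N9 carries the minus charge and is bonded to the carbonyl carbon. Same too is the alkene's reacting pair: C2 is the terminal methylene carbon, C7 the substituted carbon. In the methyl member and the cyanomethyl member alike, two bonds form, C4-C2 and N9-C7, and no bond breaks as drawn. C4-N5 drops to a single bond, and C2-C7 drops to a single bond. The one change is the group on C7: methyl in the methyl member; in the cyanomethyl member, a methylene carrying the cyano group. Either way the group sits directly on an atom that gains a bond. The products are `C[C@H:7]1[CH2:2][CH2:4][N:5]2CCC(=O)[N:9]12` and `N#CC[C@H:7]1[CH2:2][CH2:4][N:5]2CCC(=O)[N:9]12`: neutral bicyclic compounds, each with two five-membered rings fused along the nitrogen-nitrogen bond. The new ring runs N5, C4, C2, C7, N9.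

No lower barrier is named where the two lie within 1.0 kcal/mol; the barriers are given in electronic energy, in the gas phase; both members' barriers are counted from the separated molecules; no structure is optimised anew for either level: the geometries are those of B3LYP-D3(BJ)/def2-SVP.

The barriers at M06-2X/def2-TZVP are 9.0 kcal/mol for the methyl member and 5.5 kcal/mol for the cyanomethyl member: the cyanomethyl member has the lower barrier, by 3.5 kcal/mol.

The methyl member comes to a barrier of 8.3 kcal/mol at ωB97M-V/def2-TZVP, the cyanomethyl member to one of 4.8 kcal/mol, a gap of 3.5 kcal/mol with the cyanomethyl member as the lower.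

From M06-2X/def2-TZVP to ωB97M-V/def2-TZVP the methyl member's barrier moves by -0.7 kcal/mol and the cyanomethyl member's by -0.7 kcal/mol; the gap, the cyanomethyl member's barrier less the methyl member's, stays at -3.5 kcal/mol: unchanged to the tenth.

With 242 pairs of 267 reactions of this class counted, the sizes of the moves have these medians: 0.7 kcal/mol for a barrier, 0.2 kcal/mol for a gap; for eight of ten gaps the move is 0.4 kcal/mol or less; where the gap is called at M06-2X/def2-TZVP, in 189 pairs, the order holds at ωB97M-V/def2-TZVP in 182, turns in none and is too close to call in 7; the class's count takes in this pair too.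

When a further pair of the class is taken up, take the gap at M06-2X/def2-TZVP as the estimate of the gap at ωB97M-V/def2-TZVP, usually to within 0.4 kcal/mol; a single barrier is another matter: its median move, 0.7 kcal/mol, is at least twice the gap's, 0.2 kcal/mol; these numbers leave aside how near either level comes to the truth.

With 0.0 kcal/mol, the move of this pair's gap lies within the allowance of 0.4 kcal/mol; and the order stands: the lower barrier is the cyanomethyl member's at M06-2X/def2-TZVP and at ωB97M-V/def2-TZVP.

How often such an estimate holds was counted on some computed cases of the class; for further cases it may hold less often.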